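Two new bonds have to be made in `COC(=O)[N:9]=[N+:4]=[N-:7].CCC(=O)/[CH:6]=[CH:1]\C>>CCC(=O)[C@H:6]1[N:9](C(=O)OC)[N:4]=[N:7][C@H:1]1C`: N9-C6 and N7-C1. Nothing is drawn as broken outright, but C6-C1 drops to a single bond, and N9-N4 drops to a single bond. Reading the structures as a bench chemist does, N9 is the azide end that carries the ester group, and it ends up on C6, the alkene carbon bearing the ketone group. N7, the opposite azide end, ends up on C1, the alkene carbon with the methyl group. N4 stays in the middle of the azide chain.

As drawn, from left to right, this step is a 1,3-dipolar cycloaddition of an azide to an alkene.

The saddle point and the minima on both sides were optimised at B3LYP-D3(BJ)/def2-SVP, and every other level here is a single point on those structures. At the saddle point the reacting atoms form a ring of five atoms. How high is the barrier at the geometry's own level? What do the other levels give for the same structures, and how far apart do those numbers stand?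

What follows is electronic energy at B3LYP-D3(BJ)/def2-SVP in the gas phase, with each barrier counted from the separated molecules, wherever nothing else is named. The climb to the saddle point comes out in the calculation as a barrier of 12.9 kcal/mol above the separated molecules, in electronic energy at B3LYP-D3(BJ)/def2-SVP in the gas phase. Next in the row, a single point on those structures has a barrier of 21.5 kcal/mol above the separated molecules, in electronic energy at B3LYP/def2-SVP//B3LYP-D3(BJ)/def2-SVP in the gas phase. Another basis set brings a barrier of 20.1 kcal/mol above the separated molecules, in electronic energy at B3LYP/6-31G(d)//B3LYP-D3(BJ)/def2-SVP in the gas phase. Then comes a barrier of 13.3 kcal/mol above the separated molecules, in electronic energy at PBE0-D3(BJ)/def2-SVP//B3LYP-D3(BJ)/def2-SVP in the gas phase. The last level of the row ends on a barrier of 19.4 kcal/mol above the separated molecules, in electronic energy at ωB97X-D/6-311+G(d,p)//B3LYP-D3(BJ)/def2-SVP in the gas phase.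

Now the reaction energies, in the same order of levels, for the step from the two reactants to `CCC(=O)[C@@H]1[C@H](C)N=NN1C(=O)OC`. The geometry's own level yields a reaction energy of -27.8 kcal/mol between the separate, relaxed molecules of the two sides, in electronic energy at B3LYP-D3(BJ)/def2-SVP in the gas phase. The next single point yields a reaction energy of -18.9 kcal/mol between the separate, relaxed molecules of the two sides, in electronic energy at B3LYP/def2-SVP//B3LYP-D3(BJ)/def2-SVP in the gas phase. Then comes a reaction energy of -20.7 kcal/mol between the separate, relaxed molecules of the two sides, in electronic energy at B3LYP/6-31G(d)//B3LYP-D3(BJ)/def2-SVP in the gas phase. The fourth entry is a reaction energy of -35.1 kcal/mol between the separate, relaxed molecules of the two sides, in electronic energy at PBE0-D3(BJ)/def2-SVP//B3LYP-D3(BJ)/def2-SVP in the gas phase. The row closes with a reaction energy of -32.1 kcal/mol between the separate, relaxed molecules of the two sides, in electronic energy at ωB97X-D/6-311+G(d,p)//B3LYP-D3(BJ)/def2-SVP in the gas phase.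

A route planner wants the gaps between the barriers spelled out, level by level, in that same order.

With B3LYP-D3(BJ)/def2-SVP as the reference, B3LYP/def2-SVP//B3LYP-D3(BJ)/def2-SVP gives a barrier, counted from the separated molecules, that is 8.6 kcal/mol higher, in electronic energy in the gas phase. For the next level in the row, with B3LYP-D3(BJ)/def2-SVP as the reference, B3LYP/6-31G(d)//B3LYP-D3(BJ)/def2-SVP gives a barrier, counted from the separated molecules, that is 7.2 kcal/mol higher, in electronic energy in the gas phase. Turning to the level after that, with B3LYP-D3(BJ)/def2-SVP as the reference, PBE0-D3(BJ)/def2-SVP//B3LYP-D3(BJ)/def2-SVP moves the barrier, counted from the separated molecules, by no more than 0.4 kcal/mol, in electronic energy in the gas phase: the two values count as about the same. For the last level of the row, with B3LYP-D3(BJ)/def2-SVP as the reference, ωB97X-D/6-311+G(d,p)//B3LYP-D3(BJ)/def2-SVP gives a barrier, counted from the separated molecules, that is 6.5 kcal/mol higher, in electronic energy in the gas phase.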